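`CS(=O)(=O)[C:7]([CH:3]=[CH2:6])=[CH2:4].O=C[C:1](F)=[CH2:9]`

The ring in which the bonds change has six atoms: C4, C7, C3 and C6 from one molecule, C1 and C9 from the other. The reaction as drawn is `CS(=O)(=O)[C:7]([CH:3]=[CH2:6])=[CH2:4].O=C[C:1](F)=[CH2:9]>>CS(=O)(=O)[C:7]1=[CH:3][CH2:6][C@@:1](F)(C=O)[CH2:9][CH2:4]1`. The step drawn here, read from left to right, is a Diels-Alder reaction. C7 carries the methylsulfonyl group, and C1 carries the fluorine and the formyl group. Two bonds form, C6-C1 and C4-C9, and they close the ring of the product. C6-C3, C7-C4 and C1-C9 each drop to a single bond, and C3-C7 rises to a double bond. The saddle point between the two ends is endo, with the formyl group as the reference group, and s-cis. How high is the barrier of this step? From which point on the path is it counted, and how does the number shift when the level of theory changes on the same geometries? What follows is electronic energy at ωB97M-V/def2-TZVP on geometries from B3LYP-D3(BJ)/def2-SVP in the gas phase, with each barrier counted from the separated molecules, wherever nothing else is named. For the climb from the two separated partners, the calculation arrives at a barrier that comes to 13.8 kcal/mol above the separated molecules, in electronic energy at ωB97M-V/def2-TZVP//B3LYP-D3(BJ)/def2-SVP in the gas phase. That number belongs to one zero. A second count of the same saddle point yields a barrier that comes to 18.1 kcal/mol above the complex of the two partners, in electronic energy at ωB97M-V/def2-TZVP//B3LYP-D3(BJ)/def2-SVP in the gas phase. The level that supplied the geometries puts a gap between the same two zeros. Counted from the complex of the two partners the barrier in electronic energy at B3LYP-D3(BJ)/def2-SVP in the gas phase is 6.2 kcal/mol higher than counted from the separated molecules. The depth of the complex is no sharp number here: in a double-zeta basis close partners borrow each other's basis functions, and that lowers both the complex and the transition state by a few kcal/mol against the separated molecules. Now the level of theory: what does each one give for the same saddle point, counted from the separated molecules? On the geometries optimised at B3LYP-D3(BJ)/def2-SVP, the saddle point's and those of the minima on both sides, the barrier in electronic energy above the separated molecules in the gas phase comes to 5.6 kcal/mol at B3LYP-D3(BJ)/def2-SVP, 9.0 kcal/mol at M06-2X/6-31G(d), 4.0 kcal/mol at PBE0-D3(BJ)/def2-SVP, 6.5 kcal/mol at PBE0-D3(BJ)/def2-TZVP and 13.8 kcal/mol at ωB97M-V/def2-TZVP. Each of these values can also be read as a shift against the level that supplied the geometries. With B3LYP-D3(BJ)/def2-SVP as the reference, M06-2X/6-31G(d)//B3LYP-D3(BJ)/def2-SVP gives a barrier, counted from the separated molecules, that is 3.4 kcal/mol higher, in electronic energy in the gas phase. Next, with B3LYP-D3(BJ)/def2-SVP as the reference, PBE0-D3(BJ)/def2-SVP//B3LYP-D3(BJ)/def2-SVP gives a barrier, counted from the separated molecules, that is 1.6 kcal/mol lower, in electronic energy in the gas phase. Finally, with B3LYP-D3(BJ)/def2-SVP as the reference, PBE0-D3(BJ)/def2-TZVP//B3LYP-D3(BJ)/def2-SVP moves the barrier, counted from the separated molecules, by no more than 0.9 kcal/mol, in electronic energy in the gas phase: the two values count as about the same. Where does the step lead? The step has a -47.9 kcal/mol reaction energy between the minima at the two ends of the path, in electronic energy at ωB97M-V/def2-TZVP//B3LYP-D3(BJ)/def2-SVP in the gas phase. The same path shows a -44.0 kcal/mol reaction energy between the minima at the two ends of the path, in electronic energy at B3LYP-D3(BJ)/def2-SVP in the gas phase.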